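What could the forecaster see, and what was hidden from it? It could see the reactant `C[C:6]1=[CH:4]N[CH:9]=[N:1]C1`, a ring of six atoms with a methyl group on C6, and the product `CC12CN1C1NC12`. It was given the bonds that change. It knew the method and the medium. It saw no energy, no distance and no bond order from the calculation.

The drawn structures already tell a good deal. C6 and C4 share a double bond in the ring, and so do C9 and N1. A nitrogen that carries a hydrogen joins C4 to C9, and a methylene group joins C6 to N1. In the product C9-C4 is a new bond and C6-N1 is a new bond. C6-C4 drops to a single bond, and C9-N1 drops to a single bond. No atom leaves and none arrives. The reacting atoms C6, C4, C9 and N1 form a ring of four atoms at the transition state.

How did the reasoning go from there? The forecaster reasoned that two bonds would have to close at once in a four-centre arrangement, which it thought to be costly for a thermal path. It reasoned that the small fused rings of the product would put the product high in energy. The barrier was therefore expected to be very high. The forecaster thought that the neighbouring nitrogen with its hydrogen could take something off the barrier, but that it could not remove the basic penalty. The forecaster argued that a product so high in energy should have a transition state that looks like it, so a late saddle point was expected. The forecaster assumed that the methyl group would push electron density toward C6 and that N1 would be the better partner for that carbon. The carbon-nitrogen contact was thus expected to be the shorter of the two forming distances at the saddle point.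

What has to be known to test this? The geometry of the saddle point comes before anything else. That the structure is a true saddle point is vouched for by a single imaginary frequency of 543i cm-1. How long is the carbon-carbon contact there? The optimised structure has C9-C4 at 1.67 Å at the transition state. On that distance, the forecast of 2.00 Å for C9-C4 is 0.33 Å longer than the calculated value. For scale, the same pair of atoms ends with C9-C4 at 1.48 Å at the product end of the path.

And the carbon-nitrogen contact? The calculation finds C6-N1 at 2.09 Å at the transition state. The forecast of 1.85 Å for C6-N1 is 0.24 Å shorter than the calculated value. The guess that the carbon-nitrogen contact would be the shorter of the two at the saddle point does not hold. The finished bond has C6-N1 at 1.53 Å at the product end of the path.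

Distances alone do not say how far a bond has come, and that calls for bond orders. A word on what these are: the charges are IAO charges and the bond orders are of Wiberg's kind, in the IAO basis, at B3LYP-D3(BJ)/def2-SVP. In these terms C9-C4 stands at 68% of its change in bond order at the transition state, and C6-N1 stands at 43% of its change in bond order. The two former double bonds can be asked the same question; the saddle point shows a C6-C4 bond order of 1.34 and a C9-N1 bond order of 1.29. Which of the forming bonds moves in the imaginary mode? There C9-C4 makes up 90% of the stretching of the two forming bonds in the imaginary mode. Where on the way from reactant to product does the saddle point then stand? The answer rests on a mean: on average the two forming bonds stand at 56% of their change in bond order at the transition state. Concerning its position, the blind forecast that the transition state would be late does not hold: the saddle point is central.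

What remains is the height. For the convention, energies are given in electronic energy at ωB97M-V/def2-TZVP//B3LYP-D3(BJ)/def2-SVP in the gas phase, unless something else is named, and a barrier is counted from the minimum at the reactant end of the path. How high does the product lie? The two minima are separated by a reaction energy in electronic energy between the minima at the two ends of the path at ωB97M-V/def2-TZVP//B3LYP-D3(BJ)/def2-SVP in the gas phase that comes to 57.6 kcal/mol. And the climb to the saddle point? It comes out as a 96.6 kcal/mol barrier in electronic energy above the minimum at the reactant end of the path at ωB97M-V/def2-TZVP//B3LYP-D3(BJ)/def2-SVP in the gas phase. Against this number, the blind forecast of 76.0 kcal/mol for the barrier in electronic energy above the minimum at the reactant end of the path at ωB97M-V/def2-TZVP//B3LYP-D3(BJ)/def2-SVP in the gas phase lies 20.6 kcal/mol under the calculated value.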